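Which number should I quote as the barrier of this step?

Look first at the reacting atoms in `OC/[CH:3]=[CH:5]/[CH:1]=[CH:8]/COC[CH:9]=[CH2:4]>>OC[C@@H:3]1[CH2:4][C@H:9]2COC[C@@H:8]2[CH:1]=[CH:5]1`. C3 carries a hydroxymethyl group. C8 carries a methylene group of the chain that runs through the ether oxygen to C9. C9 is the inner carbon of a terminal double bond, and C4 is its methylene end. C3 and C8 are the two ends of a conjugated pair of double bonds, with C5 and C1 between them.

As drawn, from left to right, this step is an intramolecular Diels-Alder reaction.

C8-C9 and C3-C4 form. C1-C5 rises to a double bond, while C8-C1, C5-C3 and C9-C4 each drops to a single bond. The product has a six-membered carbon ring fused to a five-membered ring that holds the ether oxygen. This path has a trans ring fusion at its transition state.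

The forecaster reasoned that the trans arrangement would stretch the short tether and twist C8-C9 away from ideal overlap. It reasoned that this should cost more than the cis arrangement. The forecaster expected a strongly favourable reaction because two pi bonds would become two sigma bonds. It expected the trans fusion of the two rings to take some of that back.

Now to the height of the barrier, which one saddle point can carry in several kinds of energy. The setting, unless another is named: electronic energy, ωB97M-V/def2-TZVP//B3LYP-D3(BJ)/def2-SVP, the gas phase, with a barrier measured from the reactant at its lowest located minimum. The bare electronic climb comes out as a barrier of 26.8 kcal/mol at ωB97M-V/def2-TZVP//B3LYP-D3(BJ)/def2-SVP in the gas phase, in electronic energy, above the reactant at its lowest located minimum. The blind forecast of 28.0 kcal/mol for the barrier in electronic energy above the reactant at its lowest located minimum at ωB97M-V/def2-TZVP//B3LYP-D3(BJ)/def2-SVP in the gas phase was 1.2 kcal/mol too high, which counts as a hit.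

Take the kinds of energy one at a time. Going from electronic energy to electronic energy with zero-point energy at B3LYP-D3(BJ)/def2-SVP in the gas phase moves the barrier, counted from the reactant at its lowest located minimum, by 0.8 kcal/mol: the two values count as about the same. Enthalpy comes next, at a barrier of 26.4 kcal/mol at ωB97M-V/def2-TZVP//B3LYP-D3(BJ)/def2-SVP in the gas phase, in enthalpy, above the reactant at its lowest located minimum.

The next quantity is the one that rate theory ties to the speed of a step. The calculation gives a barrier of 30.3 kcal/mol at ωB97M-V/def2-TZVP//B3LYP-D3(BJ)/def2-SVP in the gas phase, in free energy (harmonic, 1 atm), above the reactant at its lowest located minimum. Going from electronic energy to free energy (harmonic, 1 atm) at B3LYP-D3(BJ)/def2-SVP in the gas phase raises the barrier, counted from the reactant at its lowest located minimum, by 3.5 kcal/mol. A separate treatment of the low modes brings a barrier of 29.4 kcal/mol at ωB97M-V/def2-TZVP//B3LYP-D3(BJ)/def2-SVP in the gas phase, in free energy (low modes after Grimme, 1 atm), above the reactant at its lowest located minimum. The other standard state brings a barrier of 30.3 kcal/mol at ωB97M-V/def2-TZVP//B3LYP-D3(BJ)/def2-SVP in the gas phase, in free energy (harmonic, 1 M), above the reactant at its lowest located minimum and a barrier of 29.4 kcal/mol at ωB97M-V/def2-TZVP//B3LYP-D3(BJ)/def2-SVP in the gas phase, in free energy (low modes after Grimme, 1 M), above the reactant at its lowest located minimum.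

Where does the count start? Everything so far starts from the reactant at its lowest located minimum. The reactant end of the path offers a starting point of its own, and from there the step has a barrier of 22.5 kcal/mol at ωB97M-V/def2-TZVP//B3LYP-D3(BJ)/def2-SVP in the gas phase, in electronic energy, above the minimum at the reactant end of the path.

And where does the step lead? The step has a reaction energy of -36.2 kcal/mol at ωB97M-V/def2-TZVP//B3LYP-D3(BJ)/def2-SVP in the gas phase, in electronic energy, between the reactant and the product, each at its lowest located minimum. The blind forecast of -32.0 kcal/mol for the reaction energy in electronic energy between the reactant and the product, each at its lowest located minimum at ωB97M-V/def2-TZVP//B3LYP-D3(BJ)/def2-SVP in the gas phase was 4.2 kcal/mol too high. The path shows a reaction energy of -39.3 kcal/mol at ωB97M-V/def2-TZVP//B3LYP-D3(BJ)/def2-SVP in the gas phase, in electronic energy, between the minima at the two ends of the path. The path also shows a reaction energy of -36.2 kcal/mol at B3LYP-D3(BJ)/def2-SVP in the gas phase, in electronic energy, between the minima at the two ends of the path.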